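`CCOC(=O)C[C:8]#[CH:2].C[BH:7]C`

Start with what sits where. On the alkyne, C2 is the end carbon and carries its own hydrogen, while its partner C8 carries a methylene group. That methylene leads on to the ethyl ester, so the ester group is joined to C8 through one carbon. On the other partner, B7 carries two methyl groups and the hydrogen H7. The drawing in full is `CCOC(=O)C[C:8]#[CH:2].C[BH:7]C>>CCOC(=O)C/[CH:8]=[CH:2]/[B:7](C)C`. As drawn, from left to right, this step is a hydroboration of an alkyne by a free monomeric borane, boron and hydrogen adding to one side over four centres. Two bonds form, C2-B7 and C8-H7, and B7-H7 breaks. In the drawn product, C2 bears B7 with its methyl groups, C8 bears the former H7 and the methylene, and a double bond joins C2 and C8.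

From these structures one would expect a single transition state with no intermediate anywhere along the way. The forecaster reasoned that the empty orbital on boron would engage the triple bond first. It inferred that C2-B7 would change before B7-H7 and that B7-H7 would be only partly broken at the transition state. The forecaster concluded that the transition state would lie before the midpoint of the bond reorganization and would be early. The ester group should act as a mild influence from one methylene away, and the barrier should resemble that of a simple alkyl-substituted terminal alkyne. The forecaster guessed one figure for that barrier, counted from the complex of the two partners.

Now for the calculation. Barriers are counted from the complex of the two partners; unless something else is named they are given in electronic energy, in the gas phase, at B3LYP-D3(BJ)/def2-SVP. Charges are IAO charges and bond orders are Wiberg bond orders in the IAO basis. Look at B7, with its neighbours C2 and H7, and at C8: at 1% of the stretch of the path in which the bonds change the electronic energy at B3LYP-D3(BJ)/def2-SVP in the gas phase is 2.4 kcal/mol above the complex of the two partners, with C2-B7 at 2.30 Å (bond order 0.18), C8-H7 at 2.45 Å (0.00), B7-H7 at 1.21 Å (0.95).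

Where does the transition state lie? The transition state lies at 37% of the stretch of the path in which the bonds change. The climb to it comes out as a 7.0 kcal/mol barrier in electronic energy above the complex of the two partners at ωB97M-V/def2-TZVP//B3LYP-D3(BJ)/def2-SVP in the gas phase. Beside that stands a 6.4 kcal/mol barrier in electronic energy above the complex of the two partners at B3LYP-D3(BJ)/def2-SVP in the gas phase. The blind forecast of 10.0 kcal/mol for the barrier in electronic energy above the complex of the two partners at B3LYP-D3(BJ)/def2-SVP in the gas phase was 3.6 kcal/mol too high. As for the position of the saddle point, the blind forecast that the transition state would be early holds: judged by how far the bond changes have come at the transition state, 28% on average (under 40% early, over 60% late), the transition state is early; the per cent of the stretch says where it lies on the way, which is another measure.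

Do C2-B7 and C8-H7 move in step? Along the path C8-H7 lags behind C2-B7. In numbers, C2-B7 is half changed at 36% of the stretch of the path in which the bonds change, and C8-H7 is half changed at 53% of that stretch. Concerning the two bonds at boron, the blind forecast that C2-B7 would change before B7-H7 along the path has the numbers leaning in its favour: the bond orders put C2-B7 ahead, though not by enough on every measure for a firm call. The forecast that the path would run in one stage holds: the path has a single stage.

Turn to H7 and the atoms B7 and C8: at 74% of the stretch of the path in which the bonds change the electronic energy at B3LYP-D3(BJ)/def2-SVP in the gas phase is 16.4 kcal/mol below the complex of the two partners, with C2-B7 at 1.58 Å (bond order 0.92), C8-H7 at 1.14 Å (0.76), B7-H7 at 1.68 Å (0.15). At 74% of that stretch the path is not yet at its end: the energy there lies 33.0 kcal/mol above the minimum at the product end of the path. The calculation gives a reaction energy in electronic energy between the minima at the two ends of the path at B3LYP-D3(BJ)/def2-SVP in the gas phase that comes to -49.4 kcal/mol.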